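The ring of atoms in which the bonds change at the saddle point has five members, and you can pick them out of the reaction as drawn: `[N-:2]=[N+:3]=[O:7].CC(=O)OCC[C:8]#[CH:1]>>CC(=O)OCC[c:8]1[n:2][n:3][o:7][cH:1]1`. The step drawn here, read from left to right, is a 1,3-dipolar cycloaddition of nitrous oxide to an alkyne. Which atoms are they? Three come from nitrous oxide, the open chain N2, N3, O7. N2 carries the formal negative charge, N3 the formal positive charge, and O7, at the other end of the chain, carries none. The other two come from the alkyne: C1 and C8, joined by a triple bond. What sits on them? C1 bears a hydrogen, and C8 bears a two-carbon chain that ends in the oxygen of an acetate ester. Which bonds are new? O7-C1 forms, and N2-C8 forms. Now look at the product, where you find a ring closed by these two bonds, with C1 bearing its hydrogen, C8 its chain, and N2 and N3 no formal charge. O7-N3, N3-N2 and C1-C8, drawn double, double and triple in the reactants, are ring bonds there.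

The class here is one where two molecules meet at the saddle point; the barriers stand above the separated molecules, and B3LYP-D3(BJ)/def2-SVP, gas phase, supplied energies, geometries and harmonic frequencies. The energy that vibrations keep at absolute zero, the zero-point energy, differs between starting point and saddle point: that difference is added to the electronic barrier. On this step a correction of +0.7 kcal/mol links the electronic barrier, 23.5 kcal/mol, to the barrier with zero-point energy, 24.2 kcal/mol. 119 of this class's steps give a median correction of +0.6 kcal/mol; their middle four fifths span +0.5 kcal/mol to +0.7 kcal/mol; the step told here lies at the upper end of that range. A margin of 0.1 kcal/mol around the electronic barrier plus 0.6 kcal/mol took in at least four in five of these steps: keep it for a further step. This step's own sum, 24.1 kcal/mol, misses the computed 24.2 kcal/mol by 0.1 kcal/mol: inside the margin.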